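Notes to self on one step, drawn as `[H]/[N:1]=[CH:3]\C.C[CH:6]1O[CH:8]1[CH3:4]>>C[CH:3]([NH2:1])[CH:6](C)O[CH:8]=[CH2:4]`.

The forecaster thought of an ene reaction on seeing these structures, with a carbon-carbon sigma bond of the three-membered ring standing in for the usual pi bond. It reasoned that a sigma bond would serve poorly in that role, because its electrons would have to come from a bond badly placed for overlap with the forming C6-C3 bond. The forecaster argued that four bonds changing at once would count against the step too. The ring oxygen should ease C8 as the ring bond opens, and opening the small ring should lower the cost somewhat, but the forecaster judged the carbon-hydrogen cleavage at an unactivated methyl to be the expensive part. The forecaster concluded that the barrier would stand above those of ordinary ene reactions. It reasoned that such a barrier would mean a late transition state, with progress along every coordinate. The forecaster guessed one length for C4-H4 and one for H4-N1.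

Now the calculation. Partner A is `C[CH:6]1O[CH:8]1[CH3:4]`, which bears C4, C6, C8 and H4, and partner B is `[H]/[N:1]=[CH:3]\C`, which bears N1 and C3. C8-C6 and C4-H4 break inside partner A, while C6-C3 and H4-N1 form between the two partners, and the reacting atoms make a ring of six atoms at the transition state. In the drawn product the ring oxygen stands between C6 and C8, and C6 keeps its methyl group.

Start with the hydrogen H4, which leaves C4 and ends on N1. Its old bond comes out of the calculation with C4-H4 measuring 1.10 Å at the reactant end of the path and C4-H4 measuring 1.66 Å at the transition state. The forecast of 1.38 Å for C4-H4 is 0.28 Å shorter than the calculated value. For the bond that N1 gets, the computed path has H4-N1 measuring 1.02 Å at the product end of the path and H4-N1 measuring 1.13 Å at the transition state. The forecast of 1.28 Å for H4-N1 is 0.15 Å longer than the calculated value.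

Then the two carbon-carbon bonds. The ring bond comes with C8-C6 measuring 1.47 Å at the reactant end of the path and C8-C6 measuring 1.76 Å at the transition state. The new bond comes with C6-C3 measuring 2.39 Å and C6-C3 measuring 1.55 Å at the product end of the path.

Energies next. Unless something else is named, an energy here is an electronic energy at ωB97M-V/def2-TZVP on geometries from B3LYP-D3(BJ)/def2-SVP in the gas phase, and a barrier is counted from the separated molecules. A split between the two partners is worth writing down. The 76.8 kcal/mol of electronic energy to distort partner A, the 8.8 kcal/mol of electronic energy to distort partner B and the electronic interaction energy of -34.3 kcal/mol between them add up to the barrier of 51.3 kcal/mol in electronic energy above the separated molecules at B3LYP-D3(BJ)/def2-SVP in the gas phase. The number to remember for this step is a barrier of 61.2 kcal/mol in electronic energy above the separated molecules at ωB97M-V/def2-TZVP//B3LYP-D3(BJ)/def2-SVP in the gas phase. The blind forecast of 52.0 kcal/mol for the barrier in electronic energy above the separated molecules at ωB97M-V/def2-TZVP//B3LYP-D3(BJ)/def2-SVP in the gas phase lies 9.2 kcal/mol under the calculated value.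

How far have the bonds come at the saddle point? Bond orders are Wiberg bond orders in the IAO basis and charges are IAO charges, at B3LYP-D3(BJ)/def2-SVP. Around the hydrogen, the optimised structure has a C4-H4 bond order of 0.23 at the transition state and an H4-N1 bond order of 0.66. Around the carbons, it has a C8-C6 bond order of 0.56 and a C6-C3 bond order of 0.29. The other two edges of the ring carry a C8-C4 bond order of 1.37 and a C3-N1 bond order of 1.45. C4-H4 stands at 75% of its change in bond order, and H4-N1 stands at 72% of its change in bond order. C8-C6 stands at 43% of its change in bond order, and C6-C3 stands at 30% of its change in bond order. Along the path H4-N1 changes before C6-C3. The four forming and breaking bonds have made 55% of their change in bond order on average at the transition state. Along the path the bonds change in one stage. On the look of the saddle point: the blind forecast that the transition state would be late does not hold: this is a central transition state.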